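Which groups sit on the reacting atoms of `CCC(=O)[C:6](/[CH:1]=[CH:10]\[CH:4]=[CH2:9])=[C:7]=[O:5]>>CCC(=O)[C:6]1=[CH:1][CH:10]=[CH:4][CH2:9][C:7]1=[O:5]`? C7 is the central carbon of a ketene, bonded to O5 and to C6 by double bonds. C6 is the other ketene carbon, and it bears two groups: a propanoyl group, whose carbonyl carbon is bonded to C6, and a four-carbon chain that starts at C1. That chain is a diene. C1-C10 and C4-C9 are drawn as double bonds, and C10-C4 is the single bond between them. C1-C10 is drawn cis, with C6 and C4 on the same side. The chain ends in C9, a methylene end with no substituent.

Which new bond does the product hold? It joins the ketene carbon C7 to the methylene end C9. C7-C9 forms, and this closes a ring of six atoms: C7, C6, C1, C10, C4 and C9. The chain and the ketene unit have become one ring.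

What happens to the other bonds of that ring? Nothing breaks, and no hydrogen moves from one atom to another. C6-C1 rises to a double bond, and so does C10-C4. C7-C6, C1-C10 and C4-C9 each drop to a single bond. C7-O5 is drawn double on both sides.

What has the product become? C7 is now a ring ketone carbon. C9 is a ring methylene group between C7 and C4. C6 keeps the propanoyl group and stands on a ring double bond, between two carbonyl carbons.

Which parts stay outside the change? The bonds of the propanoyl group, with its ethyl end, are drawn alike on both sides. C6 is bonded to the same three carbons in both drawings: C7, C1 and the propanoyl carbonyl carbon.

Each number in a solvent rests on single points at the gas-phase geometries, in electronic energy at B3LYP-D3(BJ)/def2-SVP, and is set against the gas phase; the barrier is counted from the minimum at the reactant end of the path; up to 0.5 kcal/mol counts as about the same. The calculation gives this ring closure a barrier of 6.8 kcal/mol in the gas phase. In the conductor-like model acetonitrile lowers the barrier by 0.4 kcal/mol and toluene lowers it by 0.2 kcal/mol: both count as about the same as in the gas phase. In SMD acetonitrile lowers the barrier by 0.3 kcal/mol and toluene lowers it by 0.1 kcal/mol: both count as about the same as in the gas phase. The conductor-like model and SMD lie within 0.5 kcal/mol of each other in the barrier, for each solvent.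

The charges are IAO charges. The labelled atoms are the ketene carbons C7 and C6, the chain carbons C1, C10, C4 and C9, and the ketene oxygen O5; C7-C9 forms, C6-C1 and C10-C4 rise to double bonds, and C7-C6, C1-C10 and C4-C9 drop to single bonds. The labelled atoms bear about as much charge, whatever its sign, at the transition state as at the reactant end of the path. Of every 100 steps computed alike whose labelled atoms bear about as much charge, signs aside, at the transition state, acetonitrile in the conductor-like model lowers the barrier in 48, leaves it about the same in 35 and raises it in 17: this step is one of the 35 with about the same barrier; in SMD acetonitrile leaves this step's barrier about the same.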